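A: One group is all that separates these two molecules: `O=[C:8]1[CH2:1][CH:6]=[CH:5][C@H:9](C(=O)C(F)(F)F)[O:4]1` carries a trifluoroacetyl group where `O=C1CC=C[C@H](c2ccc(C(F)(F)F)cc2)O1` carries a 4-(trifluoromethyl)phenyl group.

B: Where does that group stand relative to the reacting atoms?

A: On C9, an atom that loses a bond. Both molecules share the same six-membered ring. The step, drawn for the trifluoroacetyl member, is `O=C(C(F)(F)F)[C@H:9]1[CH:5]=[CH:6][CH2:1][C:8](=O)[O:4]1>>O=[C:8]=[O:4].O=C(C(F)(F)F)/[CH:9]=[CH:5]\[CH:6]=[CH2:1]`. C1-C8 breaks and C9-O4 breaks. C1-C6 rises to a double bond, C5-C9 rises to a double bond, and C6-C5 drops to a single bond. O4-C8 gains double-bond character as carbon dioxide leaves.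

B: And what is attached to C9 in each case?

A: In the trifluoroacetyl member it is a carbonyl carbon, and in the other member it is a carbon of the benzene ring.

B: Then two questions are open. What happens to the barrier when one group replaces the other? And what happens at C9-O4, the breaking bond on the carbon that carries the group?

A: Take the barrier. For the energies, energies are given in electronic energy at ωB97M-V/def2-TZVP//B3LYP-D3(BJ)/def2-SVP in the gas phase, unless something else is named, and a barrier is counted from the reactant at its lowest located minimum. In the calculation, from the 4-(trifluoromethyl)phenyl member to the trifluoroacetyl member the barrier in electronic energy above the reactant at its lowest located minimum at ωB97M-V/def2-TZVP//B3LYP-D3(BJ)/def2-SVP in the gas phase goes up by 4.7 kcal/mol, from 45.9 kcal/mol to 50.6 kcal/mol.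

B: Now the transition states. Which breaking bond has come further in each member, and how far has C1-C8 travelled?

A: Here the bond orders are of Wiberg's kind, in the IAO basis, at B3LYP-D3(BJ)/def2-SVP. At the transition state of the trifluoroacetyl member, C1-C8 is less advanced than C9-O4, and C1-C8 has covered 32% of the way to its product bond order at the transition state of the trifluoroacetyl member. For the other group, at the transition state of the 4-(trifluoromethyl)phenyl member, C1-C8 is less advanced than C9-O4, and C1-C8 has covered 37% of the way to its product bond order at the transition state of the 4-(trifluoromethyl)phenyl member.

B: Set side by side, how do the shares of the two breaking bonds compare?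

A: The two members are about the same in the mean share of their change in bond order that the two breaking bonds have made and the share of its change in bond order that C9-O4 has made, all at the transition state.

B: How evenly do the bonds change in each member?

A: The calculation assigns a synchronicity of 0.61 at the transition state of the trifluoroacetyl member and a synchronicity of 0.66 at the transition state of the 4-(trifluoromethyl)phenyl member.

B: Where on the path does each transition state stand?

A: The transition state is central in both members.

B: And where does the step end, once carbon dioxide and the diene have separated?

A: By the computed energies, the reaction energy in electronic energy between the separate, relaxed molecules of the two sides at ωB97M-V/def2-TZVP//B3LYP-D3(BJ)/def2-SVP in the gas phase for the 4-(trifluoromethyl)phenyl member, 0.4 kcal/mol, is higher than that for the trifluoroacetyl member, -2.9 kcal/mol.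

B: What barriers come from the level used for the geometries?

A: There, the barrier in electronic energy above the reactant at its lowest located minimum at B3LYP-D3(BJ)/def2-SVP in the gas phase for the 4-(trifluoromethyl)phenyl member, 38.0 kcal/mol, is lower than that for the trifluoroacetyl member, 42.5 kcal/mol.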